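Which bonds change, between which atoms, and what does each reacting atom bear in the step `COC(=O)[c:6]1c(=O)o[cH:9][cH:3][cH:1]1.C[C:2](Br)=[CH2:4]>>COC(=O)[C@:6]12C(=O)O[C@H:9]([CH:3]=[CH:1]1)[CH2:4][C@:2]2(C)Br`?

The step drawn here, read from left to right, is a Diels-Alder reaction of a 2-pyrone with an alkene.

Two bonds have to be made, C6-C2 and C9-C4, and none is broken. Each new bond joins a ring carbon of the pyrone to a carbon of the alkene. The pyrone is a ring of six atoms. Within it, the chain of C6, C1, C3 and C9 carries two drawn double bonds, C6-C1 and C3-C9, with the single bond C1-C3 between them. A carbonyl carbon bonded to C6 and a ring oxygen bonded to C9 complete the ring. C6 bears a methyl ester group, while C1, C3 and C9 each bear one hydrogen. The alkene has C2 and C4 as its double-bonded carbons: C2 bears bromine and a methyl group, and C4 is a methylene end. C6-C1 drops to a single bond, and so does C3-C9. C2-C4 drops to a single bond as well, and C1-C3 rises to a double bond. The product is a bridged bicycle with a new six-membered carbon ring. C6 and C9 are its bridgeheads, C2 is now a saturated carbon bearing bromine, methyl, C4 and C6, and C4 is a ring methylene.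

One level throughout, B3LYP-D3(BJ)/def2-SVP, gas phase, geometries and harmonic frequencies included; in this class two molecules meet at the saddle point; each barrier is taken from the separated molecules. The energy that vibrations keep at absolute zero, the zero-point energy, differs between starting point and saddle point: that difference is added to the electronic barrier. In electronic energy the barrier is 14.8 kcal/mol, with zero-point energy 16.1 kcal/mol: this step's correction comes to +1.3 kcal/mol. 180 steps of the class are counted: their median correction is +1.5 kcal/mol, and four of five run from +1.3 kcal/mol to +1.7 kcal/mol; this step's correction lies at the lower end of that range. To estimate a further step of this class, add 1.5 kcal/mol to its electronic barrier and expect to be within 0.2 kcal/mol, as for at least four in five counted steps. Tried on this step: 14.8 kcal/mol and 1.5 kcal/mol add up to 16.3 kcal/mol; the calculation gives 16.1 kcal/mol: 0.2 kcal/mol off, inside the margin.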